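Start with what you can read off the drawing: `[CH:5]#[N+:7][NH-:3].C1C[C:6](=[O:9])C1>>C1C[C:6]2(C1)[NH:3][N:7]=[CH:5][O:9]2`. As drawn, from left to right, this step is a 1,3-dipolar cycloaddition of a nitrile imine to a carbonyl group. What sits on the reacting atoms? On the left you have a three-atom chain: C5 carries one hydrogen and a triple bond to N7, N7 bears the formal plus charge, and N3 at the other end carries one hydrogen and the formal minus charge. Its partner is cyclobutanone, where the carbonyl carbon C6 stands in a four-membered ring between two methylene groups and holds O9 by a double bond. And the right side? The product is an uncharged five-membered ring of C5, N7, N3, C6 and O9, with C6 shared with the four-membered ring as a spiro centre. Which bonds are new? C5-O9 forms and N3-C6 forms. Which are gone? No bond is lost outright: O9-C6 drops to a single bond, and C5-N7 stands as a double bond in the product. Both levels are run on one set of geometries, from B3LYP-D3(BJ)/def2-SVP; all energies are electronic energies in the gas phase; reaction energies are differences between the separate, relaxed molecules of the two sides. This step's reaction energy is -48.0 kcal/mol at B3LYP-D3(BJ)/def2-SVP and -42.4 kcal/mol at B3LYP-D3(BJ)/def2-TZVP, a shift of +5.6 kcal/mol. For this class (67 counted steps), the shift has a median of +6.4 kcal/mol, eight of ten from +5.2 kcal/mol to +7.9 kcal/mol; among those counted, this step lies inside that span. On a further step of the class, its reaction energy at B3LYP-D3(BJ)/def2-SVP plus 6.4 kcal/mol stands for the one at B3LYP-D3(BJ)/def2-TZVP, allowing 1.5 kcal/mol, that span's farthest reach from its median; such a margin covers the move from one level to the other and says nothing of the error left at the second. For this step the rule yields -48.0 kcal/mol plus 6.4 kcal/mol, that is -41.6 kcal/mol; the value computed at B3LYP-D3(BJ)/def2-TZVP is -42.4 kcal/mol; the difference, 0.8 kcal/mol, is inside the margin. For steps of this kind the more reliable ωB97M-V/def2-TZVP puts the reaction energy about 13 kcal/mol lower than B3LYP-D3(BJ)/def2-TZVP does, which would make it about -55 kcal/mol for this step.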